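Let us start at the reactant end of the path, before any bond has started to change. Here is the reaction as drawn: `[F:4][C:9][F:8].CC(C)O[C:1]#[C:5]c1ccccc1>>CC(C)O[C:1]1=[C:5](c2ccccc2)[C@:9]1([F:4])[F:8]`. As drawn, from left to right, this step is an addition of a singlet carbene to an alkyne (a cyclopropene forms).

What do you have at this end? Two separate molecules. The carbene is `[F:4][C:9][F:8]`: C9 carries F4 and F8 and nothing else, which gives it two bonds as drawn and no formal charge. The alkyne is `CC(C)O[C:1]#[C:5]c1ccccc1`, and in it C1 and C5 are joined by a triple bond.

Now look at what each of those two carbons carries. C1 is bonded to an oxygen atom, and that oxygen is bonded to an isopropyl group: a central carbon with two methyl groups and one hydrogen. You can call the whole substituent on C1 an isopropoxy group. C5 is bonded to a phenyl group, through one carbon of that ring. Neither C1 nor C5 bears a hydrogen. Each end of the triple bond has its own substituent, oxygen-linked at C1 and carbon-linked at C5, and the two new bonds therefore go to two different carbons.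

Which bonds change on the way to the product, `CC(C)O[C:1]1=[C:5](c2ccccc2)[C@:9]1([F:4])[F:8]`? Two bonds form, C9-C1 and C9-C5. Both new bonds start from C9, the one carbon of the carbene. And the triple bond? C1-C5 is drawn as a double bond in the product. No bond breaks in this step. F4 and F8 stay on C9 in the drawing, the isopropoxy group stays on C1, and the phenyl group stays on C5.

What ring do you get? The product holds one new ring of three atoms. Its members are C1, C5 and C9. What does each of them bear at this end of the path? C9 has four bonds: two to fluorine and two inside the ring. C1 has the isopropoxy oxygen and C5 has the phenyl group, and these two carbons share the ring double bond. The oxygen is thus bonded to one end of that double bond, the phenyl group to the other end, and the carbon with the two fluorine atoms is bonded to both ends.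

Counted from the complex of the two partners, the energies are electronic, at B3LYP-D3(BJ)/def2-SVP in the gas phase; how far a bond has come is measured by the share made of its change in Wiberg bond order from end to end of the path. The step has a barrier of 4.5 kcal/mol and a reaction energy of -59.6 kcal/mol. The saddle point has C9-C1 at 2.09 Å (bond order 0.31) and C9-C5 at 2.49 Å (bond order 0.23). The 83 steps of its class, computed alike, have a median of 25% for how far the two forming bonds have come at the saddle point, and eight of ten lie between 19% and 36%; here it is 25% on the mean: this step lies inside that span. Of these steps the half with a reaction energy of -66.5 kcal/mol or under has its saddle points at a median of 25%, the other half at 28%: in this class the bonds have come less far at the saddle points of the more downhill steps; this step is of the less downhill half. Beside two other classes computed alike, from the most downhill on, each with its median reaction energy and the median of how far the bonds have come at its saddle points: this step's class, 83 steps: -66.5 kcal/mol, 25%; a [2,3]-sigmatropic rearrangement of an allylic sulfoxide or selenoxide (the Mislow-Evans type), 43 steps: -10.6 kcal/mol, 45%; a loss of dihydrogen from a five-membered ring (a 1,4-elimination across the ring), 159 steps: +9.0 kcal/mol, 47%. Eight of ten or more of the steps of this step's class keep within 11 points of its median; allow for as much on a next step of the class; less far the more downhill that next step is. At the more reliable ωB97M-V/def2-TZVP the median reaction energy for the [2,3]-sigmatropic rearrangement of an allylic sulfoxide or selenoxide would be about -2 kcal/mol in place of -10.6 kcal/mol. In solution an allylic sulfoxide is as a rule more stable than its sulfenate, so that rearrangement usually runs slightly uphill.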